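`C[C@H:6]1[C:7](c2ccc(Br)cc2)=[CH:5][CH2:1][S:8]1(=O)=O`

The bonds to keep an eye on are C6-S8, C1-S8, C6-C7, C5-C1 and C7-C5, and they all belong to this reaction: `C[C@H:6]1[C:7](c2ccc(Br)cc2)=[CH:5][CH2:1][S:8]1(=O)=O>>C/[CH:6]=[C:7](\c1ccc(Br)cc1)[CH:5]=[CH2:1].O=[S:8]=O`. As drawn, from left to right, this step is a cheletropic loss of sulfur dioxide from a 3-sulfolene to a diene.

Take the reactant. It is a five-membered ring of one sulfur and four carbons, running S8, C6, C7, C5, C1 and back to S8. The sulfur carries two oxygens, each drawn with a double bond, and it is bonded to two ring carbons, C6 and C1. Those two carbons differ as drawn. C6 bears a methyl group and one hydrogen, and it is the one stereocentre in the molecule, while C1 is a plain methylene. Between them stand the two alkene carbons of the ring, joined by the C7-C5 double bond. C7 carries the para-bromophenyl group and C5 carries one hydrogen.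

Now the changes. C6-S8 breaks and C1-S8 breaks, so the sulfur leaves with its two oxygens as a separate small molecule. Those are the two bonds that break, and no new bond forms between atoms that were apart. The four carbons remain a connected chain, and the bonding along it shifts: C6-C7 rises to a double bond, C5-C1 rises to a double bond, and C7-C5 drops to a single bond. The new organic product is an open-chain diene with a methylene end at C1. C6 is now an alkene carbon bearing its methyl group and hydrogen, and its stereocentre is gone. Across C6-C7 the methyl group and the para-bromophenyl group stand cis, as drawn.

Electronic energies in the gas phase, barriers from the reactant at its lowest located minimum; both levels on geometries from B3LYP-D3(BJ)/def2-SVP. Between B3LYP-D3(BJ)/def2-SVP and B3LYP-D3(BJ)/def2-TZVP this step's barrier moves by +4.6 kcal/mol: from 20.2 kcal/mol to 24.8 kcal/mol. The class's own record, 477 steps computed alike: a median move of +5.2 kcal/mol, eight of ten from +3.7 kcal/mol to +6.3 kcal/mol: this step lies inside that span. Add the class's median to a barrier at B3LYP-D3(BJ)/def2-SVP: in eight of ten or more of these steps the sum lay within 1.5 kcal/mol of the barrier at B3LYP-D3(BJ)/def2-TZVP; on a next step of the class allow for as much. This step's own sum, 25.4 kcal/mol, misses its barrier at B3LYP-D3(BJ)/def2-TZVP by 0.6 kcal/mol: within the allowance. B3LYP-D3(BJ)/def2-TZVP puts this step's barrier too low: on the same geometries ωB97M-V/def2-TZVP gives 32.7 kcal/mol.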